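For the step `O=[C:5]=[C:1](Cl)Cl.FC(F)(F)[C:3]#[CH:2]>>O=[C:5]1[C:1](Cl)(Cl)[CH:2]=[C:3]1C(F)(F)F`, how high is the barrier, how long are the two forming bonds at the transition state, and what kind of transition state is it?

The forecaster had the structures, the bonds that change, the level and the medium in hand, and it had no number of the calculation. The step drawn here, read from left to right, is a [2+2] cycloaddition of a ketene with an alkyne to a cyclobutenone. Partner A is `O=[C:5]=[C:1](Cl)Cl`, which bears C1 and C5, and partner B is `[CH:2]#[C:3]C(F)(F)F`, which bears C2 and C3. C1 carries two chlorines, and C5 is the central carbon between C1 and the oxygen. C3 carries the trifluoromethyl group, and C2 carries the hydrogen. C1-C2 and C5-C3 form, C1-C5 drops to a single bond, and C3-C2 drops from a triple to a double bond. The product holds a four-membered ring.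

The forecaster reasoned that the electrophilic central carbon C5 would bond to C3 well before C1 bonded to C2. It pictured a crossed approach of the partners that would keep the chlorines away from partner B until a late stage. It expected C5-C3 to be short at the transition state and expected C1-C2 to be long. The two chlorines on C1 should make partner A more electrophilic and should lower the barrier. The trifluoromethyl group on C3 should make partner B a poorer donor toward C5 and should raise the barrier. The forecaster thought an alkyne would be a stiffer partner than an alkene. It reasoned that two molecules combining into one would add an entropic penalty. It judged that these effects would combine into one figure for the free-energy barrier. The forecaster reasoned that the short C5-C3 and the long C1-C2 would average out to an intermediate degree of advancement. It concluded that the transition state would be central.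

The geometry of the product gives the yardstick: the calculation has C1-C2 measuring 1.52 Å at the product end of the path and C5-C3 measuring 1.50 Å. Computed geometry gives C1-C2 measuring 2.93 Å at the transition state. The forecast of 2.50 Å for C1-C2 was 0.43 Å too short. For the other new bond, the calculation has C5-C3 measuring 1.83 Å. The forecast of 1.90 Å for C5-C3 was 0.07 Å too long, which counts as a hit.

Now the electronic side of the same structure. The bond orders are of Wiberg's kind, in the IAO basis and the charges are IAO charges, at B3LYP-D3(BJ)/def2-SVP. The forming bonds show a bond order of 0.13 for C1-C2 at the transition state and a bond order of 0.44 for C5-C3. The bonds that the partners bring along show a bond order of 1.44 for C1-C5 and a bond order of 2.41 for C3-C2. C1-C2 has made 13% of its change in bond order, and C5-C3 has made 45% of its change in bond order. On average the two forming bonds stand at 29% of their change in bond order, with a synchronicity of 0.44 at the transition state. At the transition state, C5-C3 is further along than C1-C2. As to the character of the saddle point, the blind forecast that the transition state would be central does not hold: this is an early transition state.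

The energies remain. Energies are given in free energy (low modes after Grimme, 1 atm) at ωB97M-V/def2-TZVP//B3LYP-D3(BJ)/def2-SVP in the gas phase, unless something else is named, and a barrier is counted from the separated molecules. For the step as a whole, the calculation arrives at a reaction energy in free energy (low modes after Grimme, 1 atm) between the separate, relaxed molecules of the two sides at ωB97M-V/def2-TZVP//B3LYP-D3(BJ)/def2-SVP in the gas phase that comes to -39.5 kcal/mol. The climb to the saddle point is the quantity the question asks for. With the saddle point and the minima on both sides kept as optimised at B3LYP-D3(BJ)/def2-SVP, the barrier in free energy (low modes after Grimme, 1 atm) above the separated molecules in the gas phase comes to 28.5 kcal/mol at B3LYP-D3(BJ)/def2-SVP, 32.1 kcal/mol at B3LYP-D3(BJ)/def2-TZVP, 34.2 kcal/mol at M06-2X/6-311+G(d,p), 35.1 kcal/mol at ωB97X-D/6-311+G(d,p) and 35.8 kcal/mol at ωB97M-V/def2-TZVP. The blind forecast of 31.0 kcal/mol for the barrier in free energy (low modes after Grimme, 1 atm) above the separated molecules at ωB97M-V/def2-TZVP//B3LYP-D3(BJ)/def2-SVP in the gas phase was 4.8 kcal/mol too low.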